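Start with the groups on the reacting atoms, and keep the two molecules in front of you. In `CN(C)C(=O)[CH:2]=[N+:1]=[N-:9]` the diazo carbon C2 carries one hydrogen and the dimethylamide group, and the chain runs through N1 to the end nitrogen N9. In `c1cc(C[C:6]#[CH:5])co1` the triple bond joins C5, which carries a hydrogen, to C6, which carries a methylene group linked to a furan ring. So the alkyne has two different ends, and the dipole has two different ends as well.

How many ways can you join them? Two. The ends C2 and N9 must each bond to one alkyne carbon, and you can pair them in either sense. Here is the first pairing, the path called substituted carbon at nitrogen: `CN(C)C(=O)[CH:2]=[N+:1]=[N-:9].c1cc(C[C:6]#[CH:5])co1>>CN(C)C(=O)[C@@H:2]1[N:1]=[N:9][C:6](Cc2ccoc2)=[CH:5]1`. On it, C2-C5 forms and N9-C6 forms. Here is the second, the path called substituted carbon at carbon: `CN(C)C(=O)[CH:2]=[N+:1]=[N-:9].c1cc(C[C:6]#[CH:5])co1>>CN(C)C(=O)[C@@H:2]1[N:1]=[N:9][CH:5]=[C:6]1Cc1ccoc1`. On that one, C2-C6 forms and N9-C5 forms. Each product has a ring of five atoms, and you find the same atoms in both; only the pairing differs.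

What would you expect from the structures alone? The forecaster reasoned that the carbon end of the dipole would be nucleophilic and that N9 would be the electrophilic end. It thought that the furylmethyl group would act as an ordinary alkyl group and leave C5 the accessible, electron-poor alkyne carbon, but it was probably mistaken about the polarity, as an alkyl group usually makes the terminal carbon the more electron-rich one. The forecaster expected that C2 would pair with C5 and N9 with C6. It argued that the pairing of C2 with C6 would push the two substituents into the same region of the new ring. The forecaster judged that the substituted carbon at nitrogen path would have the lower barrier, and it guessed a size for the gap between the barriers.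

Unless the sentence names something else, read every energy as electronic energy at ωB97M-V/def2-TZVP on geometries from B3LYP-D3(BJ)/def2-SVP in the gas phase and every barrier as measured from the separated molecules. As to the ordering of the two paths, the blind forecast that the substituted carbon at nitrogen path would have the lower barrier does not hold: the barrier in electronic energy above the separated molecules at ωB97M-V/def2-TZVP//B3LYP-D3(BJ)/def2-SVP in the gas phase on the substituted carbon at carbon path, 16.9 kcal/mol, is lower than that on the substituted carbon at nitrogen path, 19.4 kcal/mol. The blind forecast of 2.5 kcal/mol for the gap by which the substituted carbon at nitrogen path would lie below the other, both barriers taken in electronic energy above the separated molecules at ωB97M-V/def2-TZVP//B3LYP-D3(BJ)/def2-SVP in the gas phase, came out 5.0 kcal/mol too large.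

Now walk along each path to its transition state. Bond orders are Wiberg bond orders in the IAO basis and charges are IAO charges, at B3LYP-D3(BJ)/def2-SVP. Both transition states have a ring of five reacting atoms and the s-trans shape at the carbonyl group on C2. How far have the new bonds come? On the substituted carbon at nitrogen path, C2-C5 has covered 31% of the way to its product bond order at the transition state of the substituted carbon at nitrogen path, and N9-C6 has covered 26% of the way to its product bond order. On the other path, C2-C6 has covered 31% of the way to its product bond order at the transition state of the substituted carbon at carbon path, and N9-C5 has covered 25% of the way to its product bond order. The transition state is early in both paths.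

What about the charges at these two saddle points? The charge on C2 at the transition state of the substituted carbon at carbon path, -0.18 e, and that at the transition state of the substituted carbon at nitrogen path, -0.16 e, are about the same. The terminal alkyne carbon shows a charge of -0.23 e on C5 at the transition state of the substituted carbon at nitrogen path and a charge of -0.26 e on C5 at the transition state of the substituted carbon at carbon path. The substituted alkyne carbon shows a charge of -0.05 e on C6 at the transition state of the substituted carbon at nitrogen path and a charge of -0.04 e on C6 at the transition state of the substituted carbon at carbon path.

So how wide is the gap between the paths? The barrier in electronic energy above the separated molecules at ωB97M-V/def2-TZVP//B3LYP-D3(BJ)/def2-SVP in the gas phase of the substituted carbon at nitrogen path lies 2.5 kcal/mol above that of the substituted carbon at carbon path. And the verdict on the two? The substituted carbon at carbon path is favoured over the substituted carbon at nitrogen path, of the paths computed.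

Now look at the two ring products you drew at the start. The reaction energy in electronic energy between the separate, relaxed molecules of the two sides at ωB97M-V/def2-TZVP//B3LYP-D3(BJ)/def2-SVP in the gas phase on the substituted carbon at nitrogen path, -51.7 kcal/mol, is higher than that on the substituted carbon at carbon path, -53.6 kcal/mol.

And how far does the gap hang on the method? The barrier in electronic energy above the separated molecules at B3LYP-D3(BJ)/def2-SVP in the gas phase on the substituted carbon at carbon path, 10.9 kcal/mol, is lower than that on the substituted carbon at nitrogen path, 13.9 kcal/mol.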